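Student: Which bonds have to be made and which broken, atom by atom, in `c1ccc([C:3]([CH:1]=[C:10]=[O:6])=[O:7])cc1.C[N:2]=[CH2:5]>>C[N:2]1[C:10](=[O:6])[CH:1]=[C:3](c2ccccc2)[O:7][CH2:5]1`?

Tutor: The bonds to be made are O7-C5 and C10-N2. The step drawn here, read from left to right, is a [4+2] cycloaddition of an alpha-oxoketene with an imine to a 2,3-dihydro-1,3-oxazin-4-one. Take the molecules one at a time. On the left stands `[O:6]=[C:10]=[CH:1][C:3](=[O:7])c1ccccc1`, the alpha-oxoketene. Its ketene unit runs from O6 through C10 to C1, with a double bond on each side of C10. C1 carries one hydrogen and a single bond to C3, the carbonyl carbon, which has its double bond to O7 and a phenyl group as its third substituent. Beside it stands `[CH2:5]=[N:2]C`, the imine: C5 is a methylene end with a double bond to N2, and N2 bears a methyl group. On the right stands `C[N:2]1[CH2:5][O:7][C:3](c2ccccc2)=[CH:1][C:10]1=[O:6]`, one molecule with a six-membered ring. Of the drawn links between atoms, none is cut outright. What goes are three double bonds: C5-N2 drops to a single bond, O7-C3 drops to a single bond, and C1-C10 drops to a single bond. In their place C3-C1 rises to a double bond.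

Both reaction energies are differences between the separate, relaxed molecules of the two sides, product side less reactant side; energies, geometries and harmonic frequencies alike come from B3LYP-D3(BJ)/def2-SVP, gas phase; throughout this class two molecules become one; free energies are for ideal gases at 298.15 K, each species at 1 atm. This step has an electronic reaction energy of -43.8 kcal/mol; in free energy it stands at -24.3 kcal/mol: a correction of +19.5 kcal/mol. +15.1 kcal/mol is the entropy term by itself: two freely moving molecules have become one, which trades translation and rotation for vibration; beside the entropy term stands +4.4 kcal/mol of zero-point energy and thermal enthalpy. Class aside, over 22,021 computed steps in which two molecules become one, none larger than 28 non-hydrogen atoms, around a median of +18.1 kcal/mol, four in five of the corrections lie from +16.1 kcal/mol to +19.7 kcal/mol; so a step of no known class is estimated by its electronic reaction energy plus 18.1 kcal/mol, with 2.0 kcal/mol as the margin. That margin comes from the classes counted, most of them cycloadditions, and does not hold for every class: many steps that join two molecules add only about 15 kcal/mol. Narrowed to this class (40 counted steps) the median correction is +20.2 kcal/mol and four in five fall between +19.5 kcal/mol and +21.1 kcal/mol; the step told here stands at the lower end of that range. To estimate the reaction energy in free energy of a further step of this class, add 20.2 kcal/mol to its electronic reaction energy and allow 0.9 kcal/mol (how far that range reaches from its median); a margin here is on the correction alone, not on the reaction energy's own accuracy. This step by the coarser rule: -25.7 kcal/mol, against -24.3 kcal/mol from the calculation, a gap of 1.4 kcal/mol, inside that rule's margin of 2.0 kcal/mol. By the class's median, -43.8 kcal/mol plus 20.2 kcal/mol, the estimate for this step is -23.6 kcal/mol: a gap of 0.7 kcal/mol to the computed -24.3 kcal/mol, inside the class's margin of 0.9 kcal/mol; here the class's rule comes nearer.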